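Which bonds have to be made, and which bonds change their order, in `C[C:9](C)=[S+:6][O-:5].CC(=O)N(C)C[C:1]#[CH:3]>>CC(=O)N(C)C[C:1]1=[CH:3][C:9](C)(C)[S:6][O:5]1`, and what barrier does this step carry?

As drawn, from left to right, this step is a 1,3-dipolar cycloaddition of a sulfine (a thiocarbonyl oxide) to an alkyne.

C9-C3 and O5-C1 are the two bonds that have to form, and each is a new link between the two molecules. C9-S6 drops to a single bond. C3-C1 is a triple bond in the alkyne and a double bond in the product. S6-O5 is drawn as a single bond on both sides of the arrow.

In the sulfine `C[C:9](C)=[S+:6][O-:5]`, C9 carries two methyl groups and a double bond to S6. S6 bears the formal positive charge and is joined to O5, which bears the formal negative charge. The two ends of the sulfine that take up new bonds are therefore C9 and O5, with S6 between them.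

The alkyne `[CH:3]#[C:1]CN(C)C(C)=O` is terminal: C3 carries one hydrogen, and C1 carries a methylene group that leads to an amide nitrogen. That nitrogen bears a methyl group and an acetyl group. As drawn, C9 joins C3, the end with the hydrogen, and O5 joins C1, the end with the methylene group.

The product `CC(=O)N(C)C[C:1]1=[CH:3][C:9](C)(C)[S:6][O:5]1` holds a new five-membered ring of C1, C3, C9, S6 and O5, and the formal charges are gone. C9 is now a saturated ring carbon with its two methyl groups, C3 keeps its hydrogen on the ring double bond, and C1 bears O5 and the methylene side chain.

Geometries from B3LYP-D3(BJ)/def2-SVP; on them electronic energies in the gas phase, barriers from the separated molecules.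

Between M06-2X/def2-TZVP and ωB97M-V/def2-TZVP this step's barrier moves by -0.7 kcal/mol: from 21.5 kcal/mol to 20.8 kcal/mol.

That move has a median of -0.5 kcal/mol in its class (511 steps computed alike) and runs from -1.1 kcal/mol to +0.2 kcal/mol in eight of ten: this step lies inside that span.

Between M06-2X/def2-TZVP and ωB97M-V/def2-TZVP the class's median move is small, -0.5 kcal/mol: on a next step of this class computed alike it is the allowance that counts: 0.7 kcal/mol around the barrier at M06-2X/def2-TZVP with the median added, as in eight of ten or more of these steps.

For this step the sum is 21.0 kcal/mol and the barrier at ωB97M-V/def2-TZVP 20.8 kcal/mol: 0.2 kcal/mol apart, within the allowance.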